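Before planning anything around a ring closure like this one, I want the drawing in front of me: `OC[C:6](/[CH:4]=[CH:9]/COC[CH:3]=[CH2:7])=[CH2:2]>>OC[C:6]1=[CH:4][C@H:9]2COC[C@H:3]2[CH2:7][CH2:2]1`. Look first at what sits on the reacting atoms. C6 carries a hydroxymethyl group and stands between C2, a methylene end, and C4. C4 is double-bonded to C9, and C9 carries the tether: a methylene, an ether oxygen and a second methylene, leading to C3. C3 is double-bonded to C7, another methylene end. So one part of the chain has four carbons in a row, C2, C6, C4 and C9, with two double bonds, and the ether tether holds the terminal alkene within reach of them.

Two bonds form, C9-C3 and C2-C7. In the product, C9-C3 belongs to a five-membered ring containing the oxygen, and C2-C7 closes a six-membered carbon ring. C4-C6 rises to a double bond, while C9-C4, C6-C2 and C3-C7 each drop to a single bond. The hydroxymethyl group stays on C6. The saddle point has a cis ring fusion.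

The step drawn here, read from left to right, is an intramolecular Diels-Alder reaction.

The saddle point and the minima on both sides were optimised at B3LYP-D3(BJ)/def2-SVP in the gas phase, and every other level here is a single point on those geometries. How high is the barrier at that level? How far does the number shift at each of the others? What happens to the reaction energy? Unless something else is named, an energy here is an electronic energy at B3LYP-D3(BJ)/def2-SVP in the gas phase and a barrier is counted from the reactant at its lowest located minimum.

The two levels of the same family come first. For the first of these, set against B3LYP-D3(BJ)/def2-SVP, B3LYP/6-31G(d)//B3LYP-D3(BJ)/def2-SVP raises the barrier, counted from the reactant at its lowest located minimum, by 5.0 kcal/mol; both barriers are in electronic energy in the gas phase. For the second, set against B3LYP-D3(BJ)/def2-SVP, B3LYP-D3(BJ)/def2-TZVP//B3LYP-D3(BJ)/def2-SVP raises the barrier, counted from the reactant at its lowest located minimum, by 1.8 kcal/mol; both barriers are in electronic energy in the gas phase.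

Then come the two levels of the other family. Taking the first of that pair, set against B3LYP-D3(BJ)/def2-SVP, M06-2X/6-311+G(d,p)//B3LYP-D3(BJ)/def2-SVP raises the barrier, counted from the reactant at its lowest located minimum, by 3.3 kcal/mol; both barriers are in electronic energy in the gas phase. Taking the second, set against B3LYP-D3(BJ)/def2-SVP, M06-2X/def2-TZVP//B3LYP-D3(BJ)/def2-SVP raises the barrier, counted from the reactant at its lowest located minimum, by 4.3 kcal/mol; both barriers are in electronic energy in the gas phase.

Now the barriers themselves, with the geometry's own level at the head and the others in the same order. With the saddle point and the minima on both sides kept as optimised at B3LYP-D3(BJ)/def2-SVP, the barrier in electronic energy above the reactant at its lowest located minimum in the gas phase comes to 21.0 kcal/mol at B3LYP-D3(BJ)/def2-SVP, 26.0 kcal/mol at B3LYP/6-31G(d), 22.8 kcal/mol at B3LYP-D3(BJ)/def2-TZVP, 24.3 kcal/mol at M06-2X/6-311+G(d,p) and 25.3 kcal/mol at M06-2X/def2-TZVP.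

What about the far end of the path, once both rings are closed? For the step as a whole, the calculation has a reaction energy of -38.5 kcal/mol in electronic energy between the reactant and the product, each at its lowest located minimum at B3LYP-D3(BJ)/def2-SVP in the gas phase. Next comes a reaction energy of -35.1 kcal/mol in electronic energy between the reactant and the product, each at its lowest located minimum at B3LYP/6-31G(d)//B3LYP-D3(BJ)/def2-SVP in the gas phase. After that stands a reaction energy of -33.3 kcal/mol in electronic energy between the reactant and the product, each at its lowest located minimum at B3LYP-D3(BJ)/def2-TZVP//B3LYP-D3(BJ)/def2-SVP in the gas phase. The other family opens with a reaction energy of -39.9 kcal/mol in electronic energy between the reactant and the product, each at its lowest located minimum at M06-2X/6-311+G(d,p)//B3LYP-D3(BJ)/def2-SVP in the gas phase. It closes with a reaction energy of -38.5 kcal/mol in electronic energy between the reactant and the product, each at its lowest located minimum at M06-2X/def2-TZVP//B3LYP-D3(BJ)/def2-SVP in the gas phase.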